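Notes to self on one group swap in an azide addition. Start from the drawing: `C[Si](C)(C)[N:5]=[N+:4]=[N-:3].N#C[C:1]#[C:8]C#N>>C[Si](C)(C)[n:5]1[n:4][n:3][c:8](C#N)[c:1]1C#N`. On the azide the chain runs N5, N4, N3, and N5 carries the trimethylsilyl group through its silicon. The second member puts a 4-cyanophenyl group on that same atom: `N#Cc1ccc([N:5]=[N+:4]=[N-:3])cc1`. The partner, `N#C[C:1]#[C:8]C#N`, is the same alkyne in both members, with a cyano group on C1 and another on C8. Two bonds form, N5-C1 and N3-C8, and the azide chain closes up with C1 and C8 into one ring. The changed group sits right on an atom that gains a bond, and N3, the other bonding atom of the azide, lies at the opposite end of the chain.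

That leaves a handful of things to settle. How high is the barrier in each member? What happens at N5-C1, the bond that starts from the changed atom? What happens at N3-C8, at the other end of the azide? And where does each step end?

Energies come in here, and the convention needs writing down once: unless something else is named, an energy here is an electronic energy at ωB97M-V/def2-TZVP on geometries from B3LYP-D3(BJ)/def2-SVP in the gas phase and a barrier is counted from the separated molecules. For this swap, in the calculation, from the trimethylsilyl member to the 4-cyanophenyl member the barrier in electronic energy above the separated molecules at ωB97M-V/def2-TZVP//B3LYP-D3(BJ)/def2-SVP in the gas phase goes up by 3.0 kcal/mol, from 15.1 kcal/mol to 18.1 kcal/mol.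

Now the two transition states, one bond at a time. The atom that carries the group is the place to begin, and that means N5-C1. N5-C1 at the transition state of the 4-cyanophenyl member, 2.14 Å, is longer than that bond at the transition state of the trimethylsilyl member, 2.04 Å. At the opposite end of the azide, N3-C8 at the transition state of the 4-cyanophenyl member, 2.14 Å, is shorter than that bond at the transition state of the trimethylsilyl member, 2.22 Å. Setting the two bonds of one member beside each other, N3-C8 at the transition state of the trimethylsilyl member, 2.22 Å, is longer than N5-C1, 2.04 Å, and N5-C1 at the transition state of the 4-cyanophenyl member, 2.14 Å, and N3-C8, 2.14 Å, are about the same.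

Next comes progress along the bonds, where bond orders are Wiberg bond orders in the IAO basis, at B3LYP-D3(BJ)/def2-SVP. How far have the two new bonds come? The mean share of their change in bond order that the two forming bonds have made at the transition state of the trimethylsilyl member, 24%, and that at the transition state of the 4-cyanophenyl member, 24%, are about the same. For the 4-cyanophenyl member on its own, N5-C1 and N3-C8 are about equally far along at the transition state of the 4-cyanophenyl member. On position along the path, the transition state is early in both members. How even is the bond making in each member? The synchronicity at the transition state of the trimethylsilyl member, 0.87, is smaller than that at the transition state of the 4-cyanophenyl member, 0.99.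

Then the end of the step: the reaction energy in electronic energy between the separate, relaxed molecules of the two sides at ωB97M-V/def2-TZVP//B3LYP-D3(BJ)/def2-SVP in the gas phase for the trimethylsilyl member, -70.5 kcal/mol, is lower than that for the 4-cyanophenyl member, -68.4 kcal/mol. Back at the barriers for a moment: the barrier in electronic energy above the separated molecules at B3LYP-D3(BJ)/def2-SVP in the gas phase for the trimethylsilyl member, 11.0 kcal/mol, is lower than that for the 4-cyanophenyl member, 14.3 kcal/mol.

Does the N3-C8 distance at the transition state go along with the barrier in this pair?

In this pair the lower barrier in electronic energy above the separated molecules at ωB97M-V/def2-TZVP//B3LYP-D3(BJ)/def2-SVP in the gas phase goes with the longer N3-C8 distance at the transition state.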